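What can be read off the drawing before any energy is named? The fluoro member is `F/[CH:7]=[CH:6]/[CH:4]=[CH2:8].Fc1cccc([CH:9]=[O:2])c1>>Fc1cccc([C@H:9]2[CH2:8][CH:4]=[CH:6][C@H:7](F)[O:2]2)c1`. In the methylthio member the four-carbon partner is `[CH2:8]=[CH:4]/[CH:6]=[CH:7]/SC`, and the aldehyde `[O:2]=[CH:9]c1cccc(F)c1` stays the same. Two bonds form, C8-C9 and C7-O2, and a ring of six atoms closes. C9-O2, C4-C8 and C6-C7 drop to single bonds, and C4-C6 rises to a double bond. C8 is a methylene end with only hydrogen on it. The aryl ring on C9, with its meta fluorine, is common to both members. The group that varies stands on C7, an atom that gains a bond: fluorine in one member, the methylthio group in the other. The question is narrow, then: what does a change on one reacting carbon do to this step?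

The forecaster reasoned that the sulfur lone pair would push density through the diene onto C8 for the attack on C9. The forecaster judged that the fluoro group would be a poor donor with a strong inductive pull, and that its diene would be a less willing partner. The forecaster expected the methylthio member to have the lower barrier, and it guessed a size for the gap.

Unless something else is named, an energy here is an electronic energy at ωB97M-V/def2-TZVP on geometries from B3LYP-D3(BJ)/def2-SVP in the gas phase and a barrier is counted from the separated molecules. The members are compared by their exo transition states, and the endo ones are left out. The blind forecast that the methylthio member would have the lower barrier holds: the barrier in electronic energy above the separated molecules at ωB97M-V/def2-TZVP//B3LYP-D3(BJ)/def2-SVP in the gas phase for the fluoro member, 23.4 kcal/mol, is higher than that for the methylthio member, 22.1 kcal/mol. On the size of the gap, the blind forecast of 3.5 kcal/mol for the gap by which the methylthio member would lie below the other, both barriers taken in electronic energy above the separated molecules at ωB97M-V/def2-TZVP//B3LYP-D3(BJ)/def2-SVP in the gas phase, came out 2.2 kcal/mol too large. From one member to the other, the barrier in electronic energy above the separated molecules at ωB97M-V/def2-TZVP//B3LYP-D3(BJ)/def2-SVP in the gas phase of the fluoro member lies 1.3 kcal/mol above that of the methylthio member. A sceptic asks at once how far that hangs on the method. What do the same two barriers look like at the level of the geometries? The barrier in electronic energy above the separated molecules at B3LYP-D3(BJ)/def2-SVP in the gas phase for the methylthio member, 17.9 kcal/mol, and that for the fluoro member, 18.5 kcal/mol, are about the same.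

Two members, two transition states: what has to be compared there? Charges are IAO charges and bond orders are Wiberg bond orders in the IAO basis, at B3LYP-D3(BJ)/def2-SVP. The varied group sits at one end of the C7-O2 bond, and that bond is the one to ask about next. How far has it come in the methylthio member? At the transition state of the methylthio member, C7-O2 is less advanced than C8-C9. How evenly do the two forming bonds change in each member? The synchronicity at the transition state of the methylthio member, 0.76, is smaller than that at the transition state of the fluoro member, 0.92. What of their mean progress, and of the charges on C8 and C9? The two members are about the same in the mean share of their change in bond order that the two forming bonds have made, the charge on C8 and the charge on C9, all at the transition state.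

Then comes C7 itself, the atom that carries the group: the charge on C7 at the transition state of the methylthio member, -0.12 e, is more negative than that at the transition state of the fluoro member, 0.31 e. Where does the step end? The reaction energy in electronic energy between the separate, relaxed molecules of the two sides at ωB97M-V/def2-TZVP//B3LYP-D3(BJ)/def2-SVP in the gas phase for the methylthio member, -27.4 kcal/mol, is higher than that for the fluoro member, -33.5 kcal/mol. That leaves O2, the carbonyl oxygen. The charge on O2 at the transition state of the fluoro member, -0.44 e, is more positive than that at the transition state of the methylthio member, -0.49 e. Does the charge on O2 go along with the barrier here?

In this pair the lower barrier in electronic energy above the separated molecules at ωB97M-V/def2-TZVP//B3LYP-D3(BJ)/def2-SVP in the gas phase goes with the more negative charge on O2 at the transition state.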